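`C[N+:1](C)(C)[N-:5][C:8](=[O:7])[CH2:3]c1ccccc1F`

The bonds to be made and broken are C3-N5, C3-C8 and N5-N1, in the reaction `C[N+:1](C)(C)[N-:5][C:8](=[O:7])[CH2:3]c1ccccc1F>>C[N:1](C)C.Fc1ccccc1[CH2:3][N:5]=[C:8]=[O:7]`. As drawn, from left to right, this step is a Curtius-type rearrangement of an N-acyl aminimide, the carbon group passing from the acyl carbon to nitrogen as the tertiary amine leaves.

What is the starting molecule? `C[N+:1](C)(C)[N-:5][C:8](=[O:7])[CH2:3]c1ccccc1F` is neutral overall, with two opposite formal charges on neighbouring nitrogen atoms. N1 carries the positive charge and three methyl groups, and its fourth bond goes to N5. N5 carries the negative charge, and its other bond goes to the acyl carbon C8. C8 bears the carbonyl oxygen O7 and the methylene carbon C3.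

What sits at C3? It has two hydrogens and a benzene ring. That ring carries a fluorine on the carbon next to the point of attachment.

What happens at N1? N5-N1 breaks. One molecule has become two, and N1 departs with its three methyl groups as the neutral amine `CN(C)C`, its positive formal charge gone.

What is new in the other product? In the isocyanate `[O:7]=[C:8]=[N:5][CH2:3]c1ccccc1F`, C3-C8 is lost and C3-N5 is a new bond. C3 now bears N5 where the starting molecule has C8. C8-N5 rises to a double bond. N5 carries no formal charge, and C8 now bears N5 and O7 alone, each by a double bond.

Electronic energies in the gas phase, barriers from the reactant at its lowest located minimum; both levels on geometries from B3LYP-D3(BJ)/def2-SVP. At B3LYP-D3(BJ)/def2-SVP this step's barrier is 31.2 kcal/mol, at ωB97M-V/def2-TZVP 36.9 kcal/mol: a move by +5.7 kcal/mol. Computed alike, 33 steps of its class show a median move of +3.9 kcal/mol; eight of ten of those steps lie between +3.6 kcal/mol and +5.6 kcal/mol: this step lies over the upper end of that span. What carries over to a next step computed alike is the barrier at B3LYP-D3(BJ)/def2-SVP plus the class's median, with an allowance of 1.7 kcal/mol, as an estimate of the barrier at ωB97M-V/def2-TZVP: the sum lay that near in eight of ten or more of the steps counted. By themselves this step's two barriers differ by 5.7 kcal/mol; the sum comes to 35.1 kcal/mol with the median, 1.8 kcal/mol away: outside the allowance. This step belongs to the 33 steps counted.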